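What the forecaster could see in this case was limited to the drawn structures, the bonds that change, the level and the medium, and it could see no number of the calculation. The reaction under discussion is `CC[N:1]=[N+:7]=[N-:4].Fc1cc(F)cc([C:5]#[CH:9])c1>>CC[n:1]1[n:7][n:4][c:5](-c2cc(F)cc(F)c2)[cH:9]1`. As drawn, from left to right, this step is a 1,3-dipolar cycloaddition of an azide to an alkyne. Partner A is `CC[N:1]=[N+:7]=[N-:4]`, which bears N1, N4 and N7, and partner B is `[CH:9]#[C:5]c1cc(F)cc(F)c1`, which bears C5 and C9.

The drawing itself settles a good deal. In partner A the ethyl group stands on N1, N7 is the central nitrogen and N4 is the terminal one. In partner B the difluorophenyl ring stands on C5, and C9 is the alkyne carbon that bears hydrogen. Two bonds form, N1-C9 and N4-C5, so a ring of five atoms closes. In the product N1 bears the ethyl group and C5 bears the aryl ring.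

The forecaster reasoned that the barrier would come from bending both linear partners toward the ring and from the repulsion of two filled pi systems. The forecaster thought the two fluorine atoms would make partner B a somewhat better acceptor, and it expected them to take a little off the barrier. It reasoned that the ethyl group on N1 would do little. It guessed one figure for the barrier from these considerations.

The two new bonds were expected to be unequal. The forecaster reasoned that N1 would carry the larger coefficient of the occupied orbital of the dipole, and it expected C9 to bear the larger coefficient of the empty orbital of the alkyne. N1-C9 was therefore expected to be the shorter and more advanced bond. N4-C5 should sit longer, at the carbon that bears the aryl ring. The forecaster guessed a length for each of the two bonds. The forecaster judged that the strong release of energy would keep the saddle point from being late, and it reasoned that the bending already needed would put it midway, in a central position.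

The calculation takes up these points one at a time. It locates a saddle point with a single imaginary frequency of 423i cm-1. Along the path the bonds change in one stage. As a reference for the closed ring, the path ends with N1-C9 measuring 1.36 Å at the product end of the path and N4-C5 measuring 1.37 Å.

The optimised saddle point has N1-C9 measuring 2.12 Å at the transition state. The forecast of 2.18 Å for N1-C9 is 0.06 Å longer than the calculated value and counts as a hit. On the side of the aryl ring, the same structure has N4-C5 measuring 2.29 Å. The forecast of 2.30 Å for N4-C5 is 0.01 Å longer than the calculated value and counts as a hit. N4-C5 at the transition state, 2.29 Å, is longer than N1-C9, 2.12 Å.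

The height of the barrier comes next, and its setting needs stating. The setting, unless another is named: electronic energy, B3LYP-D3(BJ)/def2-TZVP//B3LYP-D3(BJ)/def2-SVP, the gas phase, with a barrier measured from the separated molecules. For the whole step the computed figure is a reaction energy of -68.7 kcal/mol in electronic energy between the separate, relaxed molecules of the two sides at B3LYP-D3(BJ)/def2-TZVP//B3LYP-D3(BJ)/def2-SVP in the gas phase. With the saddle point and the minima on both sides kept as optimised at B3LYP-D3(BJ)/def2-SVP, the barrier in electronic energy above the separated molecules in the gas phase comes to 14.1 kcal/mol at B3LYP-D3(BJ)/def2-SVP, 13.4 kcal/mol at B3LYP-D3(BJ)/6-31G(d), 21.7 kcal/mol at M06-2X/def2-TZVP, 13.7 kcal/mol at PBE0-D3(BJ)/def2-SVP and 17.8 kcal/mol at B3LYP-D3(BJ)/def2-TZVP. The blind forecast of 24.5 kcal/mol for the barrier in electronic energy above the separated molecules at B3LYP-D3(BJ)/def2-TZVP//B3LYP-D3(BJ)/def2-SVP in the gas phase lies 6.7 kcal/mol over the calculated value.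

The remaining question concerns the position of the saddle point on the path. Bond orders are Wiberg bond orders in the IAO basis and charges are IAO charges, at B3LYP-D3(BJ)/def2-SVP. The two forming bonds carry a bond order of 0.31 for N1-C9 at the transition state and a bond order of 0.26 for N4-C5. The bonds within the partners stand at a bond order of 1.46 for N1-N7, a bond order of 2.15 for N7-N4 and a bond order of 2.50 for C9-C5. Between the partners, partner A has given up 0.05 e of charge at the transition state, and partner B has taken up 0.05 e of charge at the transition state. N1-C9 has made 24% of its change in bond order at the transition state, and N4-C5 has made 19% of its change in bond order. N1-C9 and N4-C5 are about equally far along at the transition state. On average the two forming bonds stand at 22% of their change in bond order at the transition state. The blind forecast that the transition state would be central does not hold: the saddle point is early.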